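Read the drawing before trusting any number: `O=[S@:1](c1ccc(C(F)(F)F)cc1)[O:3][CH2:4][CH:2]=[CH2:6]>>O=[S@@:1](c1ccc(C(F)(F)F)cc1)([CH2:6][CH:2]=[CH2:4])=[O:3]`. On the left, S1 carries an oxo oxygen, a benzene ring with a trifluoromethyl group para to the sulfur, and O3. O3 links the sulfur to the allyl chain. C4 is the methylene carbon on O3, C2 is the next carbon along, and C6 is the methylene end of the C2-C6 double bond. On the right, S1 holds the same benzene ring and both oxygens, and the chain now hangs from S1 through C6.

As drawn, from left to right, this step is a [2,3] rearrangement of an allyl sulfinate to an allyl sulfone.

What has to change? The C6-S1 bond forms and the C4-O3 bond breaks. C6-C2 drops to a single bond, C2-C4 rises to a double bond, and O3-S1 rises to a double bond. The saddle point and the minima on both sides were optimised at B3LYP-D3(BJ)/def2-SVP in the gas phase, and every other level here is a single point on those geometries. At the saddle point the reacting atoms form a ring of five atoms. A sceptic now has three questions. How high is that saddle point? How much does the number depend on the level? What separates the two sides in energy?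

An energy means nothing until its footing is named: barriers are counted from the reactant at its lowest located minimum; unless something else is named they are given in electronic energy, in the gas phase, at B3LYP-D3(BJ)/def2-SVP. For the height of the saddle point, the calculation finds a 35.1 kcal/mol barrier in electronic energy above the reactant at its lowest located minimum at B3LYP-D3(BJ)/def2-SVP in the gas phase.

Is that number tied to one functional? Keeping the basis set and taking a second functional, the calculation on those same geometries gives a 36.3 kcal/mol barrier in electronic energy above the reactant at its lowest located minimum at PBE0-D3(BJ)/def2-SVP//B3LYP-D3(BJ)/def2-SVP in the gas phase. A third functional on that same basis set brings a 41.4 kcal/mol barrier in electronic energy above the reactant at its lowest located minimum at ωB97X-D/def2-SVP//B3LYP-D3(BJ)/def2-SVP in the gas phase. What does a new basis set do to the answer? With the third functional, again on those geometries, one new basis set yields a 35.3 kcal/mol barrier in electronic energy above the reactant at its lowest located minimum at ωB97X-D/def2-TZVP//B3LYP-D3(BJ)/def2-SVP in the gas phase. The remaining basis set yields a 39.2 kcal/mol barrier in electronic energy above the reactant at its lowest located minimum at ωB97X-D/6-311+G(d,p)//B3LYP-D3(BJ)/def2-SVP in the gas phase.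

Now the two ends of the step, taken as separate molecules. The level of the geometries gives a 2.6 kcal/mol reaction energy in electronic energy between the separate, relaxed molecules of the two sides at B3LYP-D3(BJ)/def2-SVP in the gas phase. The second functional comes to a -1.4 kcal/mol reaction energy in electronic energy between the separate, relaxed molecules of the two sides at PBE0-D3(BJ)/def2-SVP//B3LYP-D3(BJ)/def2-SVP in the gas phase. The third functional, on the same basis set, comes to a 0.2 kcal/mol reaction energy in electronic energy between the separate, relaxed molecules of the two sides at ωB97X-D/def2-SVP//B3LYP-D3(BJ)/def2-SVP in the gas phase. The next basis set brings a -13.7 kcal/mol reaction energy in electronic energy between the separate, relaxed molecules of the two sides at ωB97X-D/def2-TZVP//B3LYP-D3(BJ)/def2-SVP in the gas phase. The remaining one brings a -2.5 kcal/mol reaction energy in electronic energy between the separate, relaxed molecules of the two sides at ωB97X-D/6-311+G(d,p)//B3LYP-D3(BJ)/def2-SVP in the gas phase.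

One question is left: how large is each difference in the barrier, level by level, in the same order? For the second functional, in electronic energy in the gas phase, the change from B3LYP-D3(BJ)/def2-SVP to PBE0-D3(BJ)/def2-SVP//B3LYP-D3(BJ)/def2-SVP raises the barrier, counted from the reactant at its lowest located minimum, by 1.2 kcal/mol. For the third, in electronic energy in the gas phase, the change from B3LYP-D3(BJ)/def2-SVP to ωB97X-D/def2-SVP//B3LYP-D3(BJ)/def2-SVP raises the barrier, counted from the reactant at its lowest located minimum, by 6.3 kcal/mol. With the next basis set, in electronic energy in the gas phase, the change from B3LYP-D3(BJ)/def2-SVP to ωB97X-D/def2-TZVP//B3LYP-D3(BJ)/def2-SVP moves the barrier, counted from the reactant at its lowest located minimum, by 0.2 kcal/mol, which counts as about the same. With the remaining basis set, in electronic energy in the gas phase, the change from B3LYP-D3(BJ)/def2-SVP to ωB97X-D/6-311+G(d,p)//B3LYP-D3(BJ)/def2-SVP raises the barrier, counted from the reactant at its lowest located minimum, by 4.1 kcal/mol.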